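How high is the barrier for this ring closure? The step as drawn reads `[c:1]1c([C@@]23[C@@H](CCC2)CSC(N)=N3)c(F)ccc1N(C(c1ccc(cn1)F)=O)C[CH:8]=[CH2:4]>>Fc1c([c:1]2[C@H:8](CN(C(c3ccc(F)cn3)=O)c2cc1)[CH2:4])[C@]12[C@@H](CCC2)CSC(=N1)N`. What happens here is an attack of an aryl radical on an allyl group that makes a five-membered ring.

Start with the left side. C1 is an aromatic carbon that carries the unpaired electron. It sits between two ring carbons: one bears the amide nitrogen, the other bears the quaternary carbon of the fused ring system that holds the sulfur and the amino group. A fluorine and a fluoropyridine also appear in the molecule, the latter on the amide carbonyl. The amide nitrogen carries the allyl group, in which the inner carbon C8 is double-bonded to the terminal carbon C4.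

Now compare the right side. C8-C1 forms, and the drawing shows no bond breaking. C4-C8 becomes a single bond, and C4 becomes a methylene end that carries the unpaired electron. The new ring takes in the amide nitrogen and the methylene carbon of the allyl group.

How close do C1 and C8 stand at the saddle point? And does C4-C8 look there like the double bond of the left side or the single bond of the right side? The calculation finds C8-C1 measuring 2.22 Å in the transition structure and C4-C8 measuring 1.35 Å in the transition structure. For comparison, the allyl group shows a C4-C8 distance of 1.32 Å at the start of the path, and the closed ring shows C8-C1 at 1.53 Å at the product end of the path and C4-C8 measuring 1.49 Å at the product end.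

Next come the energies. Here, counting starts at the minimum at the start of the path, with gas-phase free energy (low modes after Grimme, 298 K, 1 atm). Both energies and geometries come from OrbMol v2, a neural network potential. This closure has a barrier that comes to 6.6 kcal/mol. And where does the step finish? The closed ring comes with a reaction energy of -22.4 kcal/mol from start to end of the path. The barrier belongs to one starting conformer. The potential mimics ωB97M-V in def2-TZVPD.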